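In `FC(F)[C:8]1=[CH:3][CH2:7][N:6]=[N:2][CH2:1]1>>FC(F)[C:8]([CH:3]=[CH2:7])=[CH2:1].[N:6]#[N:2]`, the difluoromethyl group sits on C8, a ring carbon bonded to C1, and C3, the other alkene carbon, carries one hydrogen. C1 and C7 are methylene carbons, each bonded to one ring nitrogen: C1 to N2, C7 to N6. The step drawn here, read from left to right, is a retro-Diels-Alder loss of dinitrogen from a 3,6-dihydropyridazine to a diene. The left side is a single molecule, `FC(F)[C:8]1=[CH:3][CH2:7][N:6]=[N:2][CH2:1]1`, a six-membered ring with a nitrogen-nitrogen double bond and a carbon-carbon double bond. The right side holds two molecules, the diene `[CH2:7]=[CH:3][C:8](=[CH2:1])C(F)F` and dinitrogen `[N:6]#[N:2]`. C7-N6 breaks, and C1-N2 breaks. N2 and N6 leave the ring as dinitrogen, with N2-N6 drawn as a triple bond. C7-C3 rises to a double bond, C8-C1 rises to a double bond, and C3-C8 drops to a single bond. C1 and C7 are the two methylene ends of the diene, with C8 and C3 as its inner carbons. The comparison is of electronic energies in the gas phase; reaction energies are differences between the separate, relaxed molecules of the two sides; one set of geometries, optimised at B3LYP-D3(BJ)/def2-SVP, serves both levels. The reaction energy of this step is -36.2 kcal/mol at M06-2X/def2-TZVP, -35.0 kcal/mol at ωB97M-V/def2-TZVP: a shift of +1.2 kcal/mol. Among the 345 steps counted for this class, the median shift is +1.1 kcal/mol and eight of ten fall between +0.6 kcal/mol and +1.8 kcal/mol; this step, one of those counted, lies inside that span. With a further step of this class in hand, add 1.1 kcal/mol to its reaction energy at M06-2X/def2-TZVP to estimate the one at ωB97M-V/def2-TZVP, give or take 0.7 kcal/mol (how far the span above reaches from its median); it is the shift's spread that the margin measures: how near either level comes to the true value is another matter. This step by the rule: -36.2 kcal/mol plus 1.1 kcal/mol comes to -35.1 kcal/mol; at ωB97M-V/def2-TZVP the calculation gives -35.0 kcal/mol, a gap of 0.1 kcal/mol, inside the margin.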